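A: Both paths start from the same molecule, `c1ccc([C:8]2=[N:7][C@@H:6](c3ccco3)[CH2:1]2)cc1`, a four-membered ring that carries a phenyl ring and a furan ring.

B: Where do the two groups stand?

A: The phenyl ring stands on C8, which is double-bonded to N7 in the ring. The furan ring stands on C6, the ring carbon joined to N7. C1 is the methylene carbon linking C6 with C8.

B: And what happens to the ring?

A: C1-C6 breaks. C1-C8 rises to a double bond, N7-C6 rises to a double bond, and C8-N7 drops to a single bond. The ring opens to a chain of four atoms. Each hydrogen stays on its carbon: C1 keeps two and C6 keeps one.

B: Then both paths change the same bonds. What differs?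

A: The geometry at the new N7-C6 double bond. One path is `c1ccc([C:8]2=[N:7][C@@H:6](c3ccco3)[CH2:1]2)cc1>>c1ccc([C:8](/[N:7]=[CH:6]/c2ccco2)=[CH2:1])cc1`, the E-imine path, with the furan ring and C8 on opposite sides of that bond. The other is `c1ccc([C:8]2=[N:7][C@@H:6](c3ccco3)[CH2:1]2)cc1>>c1ccc([C:8](/[N:7]=[CH:6]\c2ccco2)=[CH2:1])cc1`, the Z-imine path, with both on the same side.

B: Two things are open, then. How high is each barrier from the shared reactant? And where do the two transition states differ?

A: Take the saddle points in outline. For all that concerns them here, the charges are IAO charges and the bond orders are of Wiberg's kind, in the IAO basis, at B3LYP-D3(BJ)/def2-SVP. In the calculation, the transition state is central in both paths.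

B: Now the energies. How high do the two barriers stand?

A: For these, the level is ωB97M-V/def2-TZVP//B3LYP-D3(BJ)/def2-SVP in the gas phase and the energies are given in electronic energy, unless something else is named; a barrier is counted from the reactant at its lowest located minimum. Set side by side, from the Z-imine path to the E-imine path the barrier in electronic energy above the reactant at its lowest located minimum at ωB97M-V/def2-TZVP//B3LYP-D3(BJ)/def2-SVP in the gas phase goes down by 9.1 kcal/mol, from 40.0 kcal/mol to 30.9 kcal/mol.

B: And the verdict on the two?

A: The E-imine path is favoured over the Z-imine path, of the paths computed.

B: What sets the transition states apart? Take the breaking bond C1-C6 and the charge on its methylene end.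

A: The two paths are about the same in the share of its change in bond order that C1-C6 has made and the charge on C1, all at the transition state.

B: And the other end of that bond, C6, which carries the furan ring?

A: The charge on C6 at the E-imine transition state, 0.02 e, is more negative than that at the Z-imine transition state, 0.05 e.

B: The two paths end in different molecules, `C=C(/N=C/c1ccco1)c1ccccc1` and `C=C(/N=C\c1ccco1)c1ccccc1`. How do these two stand against the reactant?

A: The reaction energy in electronic energy between the separate, relaxed molecules of the two sides at ωB97M-V/def2-TZVP//B3LYP-D3(BJ)/def2-SVP in the gas phase on the E-imine path, -2.0 kcal/mol, is lower than that on the Z-imine path, 0.3 kcal/mol.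

B: One last question. What do the barriers come to at the level of the geometries?

A: The barrier in electronic energy above the reactant at its lowest located minimum at B3LYP-D3(BJ)/def2-SVP in the gas phase on the Z-imine path, 34.5 kcal/mol, is higher than that on the E-imine path, 25.9 kcal/mol.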